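`C[Se@:5](=[O:7])[C:9]1([CH:8]2CCC2)CCC1`

Three bonds are at stake: H8-O7 forms, while H8-C8 and C9-Se5 break, in the reaction as drawn, `C[Se@:5](=[O:7])[C:9]1([CH:8]2CCC2)CCC1>>C[Se:5][OH:7].C1C[C:9](=[C:8]2CCC2)C1`. As drawn, from left to right, this step is a selenoxide syn elimination.

Take only what the drawing gives. In the reactant `C[Se@:5](=[O:7])[C:9]1([CH:8]2CCC2)CCC1`, Se5 carries a methyl group, the doubly bonded oxygen O7 and the carbon C9. C9 is a member of a four-membered ring and is joined to C8. C8 belongs to a second four-membered ring and bears H8. On the other side of the arrow stand two molecules. In `C[Se:5][OH:7]`, Se5 keeps its methyl group and holds O7, and O7 holds the former H8. In `C1C[C:9](=[C:8]2CCC2)C1`, the two four-membered rings, each still of four atoms, are joined through C8 and C9. C8-C9 rises to a double bond, and Se5-O7 drops to a single bond. So H8 has to leave C8 for O7, and Se5 has to leave C9. The drawing names the bonds that differ between the two sides; when each one changes and at what cost stays open. Both have to come from the calculation.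

The setting, unless another is named: electronic energy, B3LYP-D3(BJ)/def2-SVP, the gas phase, with a barrier measured from the minimum at the reactant end of the path. The bond orders are of Wiberg's kind, in the IAO basis and the charges are IAO charges.

How far is H8 from O7 at the first point worth checking, and how long are H8-C8 and C9-Se5 there? 24% into the stretch of the path in which the bonds change, the electronic energy at B3LYP-D3(BJ)/def2-SVP in the gas phase stands at 9.1 kcal/mol above the minimum at the reactant end of the path; H8-O7 is 1.80 Å long (bond order 0.09), H8-C8 is 1.11 Å long (0.83), C9-Se5 is 2.25 Å long (0.69).

Where, then, does the transition state lie? 63% of the stretch of the path in which the bonds change lies before the transition state. And how high does that saddle point stand? The calculation gives a barrier that comes to 18.8 kcal/mol above the minimum at the reactant end of the path, in electronic energy at B3LYP-D3(BJ)/def2-SVP in the gas phase. Beside it stands a barrier that comes to 27.9 kcal/mol above the minimum at the reactant end of the path, in electronic energy at ωB97M-V/def2-TZVP//B3LYP-D3(BJ)/def2-SVP in the gas phase.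

How far have the three bonds moved by that saddle point? At the transition state the three forming and breaking bonds stand, on average, at 47% of their change in bond order; under 40% counts as early and over 60% as late, so it is central; the per cent of the stretch measures something else, the place on the way.

H8 is the atom shared by two of these bonds, and a sceptic will test that pair. Do H8-C8 and H8-O7 change together, or one after the other? Along the path H8-C8 and H8-O7 change together. And at the transition state, does either of the two stand ahead of its partner? At the transition state, H8-C8 and H8-O7 are about equally far along. The path has a single stage.

What is left of H8-C8 and C9-Se5 past the saddle point, and how close has H8 come to O7? 75% into the stretch of the path in which the bonds change, the electronic energy at B3LYP-D3(BJ)/def2-SVP in the gas phase stands at 11.7 kcal/mol above the minimum at the reactant end of the path; H8-O7 is 1.02 Å long (bond order 0.71), H8-C8 is 1.66 Å long (0.15), C9-Se5 is 2.63 Å long (0.18). At 75% of that stretch the path is not yet at its end: the energy there lies 19.4 kcal/mol above the minimum at the product end of the path. The step comes with a reaction energy of -7.7 kcal/mol between the minima at the two ends of the path, in electronic energy at B3LYP-D3(BJ)/def2-SVP in the gas phase.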